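Start with what stands at the reacting atoms in `Cl[C:10]([CH:9]=[C:6]=[O:1])=[O:7].C[C:2](c1cccc(C(F)(F)F)c1)=[O:5]>>C[C@@:2]1(c2cccc(C(F)(F)F)c2)[O:7][C:10](Cl)=[CH:9][C:6](=[O:1])[O:5]1`. As drawn, from left to right, this step is a [4+2] cycloaddition of an alpha-oxoketene with a carbonyl compound to a 1,3-dioxin-4-one. The ketene partner, `[O:1]=[C:6]=[CH:9][C:10](=[O:7])Cl`, is a chain of three carbons. At one end is C6, the ketene carbon, doubly bonded to both O1 and C9. C9, in the middle, carries one hydrogen. At the other end is C10, an acid chloride carbon, which bears the chlorine and a double bond to O7. The carbonyl partner, `C[C:2](=[O:5])c1cccc(C(F)(F)F)c1`, is a ketone. Its carbonyl carbon C2 bears a methyl group and a phenyl ring and is doubly bonded to O5. That phenyl ring carries a trifluoromethyl group at the meta position. The chlorine, the methyl group and the phenyl ring each stay on their carbon throughout the drawn change.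

Two bonds form, and each joins one molecule to the other: O7 attaches to C2 in the new bond O7-C2, and O5 attaches to C6 in the new bond C6-O5. Within the ketene partner, O7-C10 drops to a single bond, C9-C6 drops to a single bond, and C10-C9 rises to a double bond. In the ketone, C2-O5 drops to a single bond. The product, `C[C@:2]1(c2cccc(C(F)(F)F)c2)[O:5][C:6](=[O:1])[CH:9]=[C:10](Cl)[O:7]1`, contains a new six-membered ring of C2, O7, C10, C9, C6 and O5. C2 now bears two ring oxygens, the methyl group and the phenyl ring. C10 bears the chlorine and a ring double bond to C9, and C6 is a ring carbonyl carbon with O1 outside the ring.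

On geometries from B3LYP-D3(BJ)/def2-SVP throughout: electronic energies in the gas phase, with barriers from the complex of the two partners. From the separated molecules this step's barrier at M06-2X/def2-TZVP reads 5.9 kcal/mol; they first bind to a complex 6.3 kcal/mol below them, and from that complex the barriers here are counted. Between M06-2X/def2-TZVP and ωB97M-V/def2-TZVP this step's barrier moves by -0.7 kcal/mol: from 12.2 kcal/mol to 11.5 kcal/mol. The class's own record, 248 steps computed alike: a median move of -1.1 kcal/mol, eight of ten from -1.5 kcal/mol to -0.7 kcal/mol: this step lies at the upper edge of that span. For a next step of this class computed alike: add the class's median to the barrier at M06-2X/def2-TZVP and allow for 0.4 kcal/mol: in eight of ten or more of these steps the sum lay that near the barrier at ωB97M-V/def2-TZVP. For this step too the sum came within the allowance: 11.1 kcal/mol, 0.4 kcal/mol from its barrier at ωB97M-V/def2-TZVP; without the median added the miss is 0.7 kcal/mol; this step is itself among the 248 steps counted.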